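The groups at the reacting atoms can be read straight off the drawing: `COC(=O)C[N+:7](=[CH2:2])[O-:3].FC(F)[C:1]#[CH:6]>>COC(=O)C[N:7]1[CH2:2][CH:6]=[C:1](C(F)F)[O:3]1`. The first molecule is a nitrone. Its carbon end, C2, is a plain methylene with two hydrogens and no other group, and it is double-bonded to N7. N7 carries the positive charge and a side arm, a methylene bearing a methyl ester, which puts the ester one carbon away from N7. O3, the oxygen on N7, carries the negative charge. The second molecule is a terminal alkyne. Its end carbon, C6, bears one hydrogen, and its inner carbon, C1, bears a difluoromethyl group, whose carbon holds two fluorines and one hydrogen. Two bonds form: C2 joins C6 in a new bond C2-C6, and O3 joins C1 in a new bond O3-C1. In the same step C2-N7 drops to a single bond and the triple bond C6-C1 drops to a double bond. No bond breaks. The product is a neutral ring of five atoms, in which N7 and O3 carry no formal charge. C2 now bears C6 and its two hydrogens, and C1 bears O3 and the difluoromethyl group.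

This reaction's class has a card (the numbers of one class's reactions, counted together), which rests on 55 reactions of our own computing; each is, as drawn, a 1,3-dipolar cycloaddition of a nitrone to an alkyne; they all pair a nitrone with a terminal alkyne; where a reaction has more than one path, the card counts the one that bonds the substituted carbon of the alkyne to the oxygen end of the dipole. Electronic energies throughout, at ωB97M-V/def2-TZVP//B3LYP-D3(BJ)/def2-SVP in the gas phase; barriers are measured from the separated molecules. Half of the card's barriers lie under 10.6 kcal/mol, half over it; the middle eight tenths reach from 8.0 kcal/mol to 12.7 kcal/mol. On its own members, one left out at a time, the card's estimate errs by 1.5 kcal/mol on the mean and stays within two kcal/mol for 67% of them. Left out in its turn, this reaction is given 10.6 kcal/mol. For this reaction the calculation gives a barrier of 6.6 kcal/mol. Held against the range that eight in ten of the card's barriers fill, this barrier lies under its lower end. Estimate and calculation lie 4.0 kcal/mol apart, the estimate too high; on the mean the card errs by 1.5 kcal/mol, so this miss is the larger. At the saddle point, C2-C6: between 2.13 Å and 2.20 Å in eight of ten of the card's reactions, 2.16 Å by the card's estimate, 2.20 Å in the calculation; O3-C1: between 2.07 Å and 2.24 Å in eight of ten of the card's reactions, 2.16 Å by the card's estimate, 2.15 Å in the calculation.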